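Picture yourself handed two drawings and nothing else. The forecaster thought at once of an oxygen atom handed from a peracid to a double bond in a single transition state. What do the drawings themselves tell you? The whole change reads `CC(=O)N[CH:7]=[CH2:3].C[C:6](=[O:9])[O:8][OH:4]>>CC(=O)N[C@@H:7]1[CH2:3][O:4]1.C[C:6]([OH:9])=[O:8]`, and partner A is `[CH2:3]=[CH:7]NC(C)=O`, which bears C3 and C7, and partner B is `C[C:6](=[O:9])[O:8][OH:4]`, which bears H4, O4, C6, O8 and O9. The alkene carbon C7 carries the nitrogen of an acetamido group, and C3 is the terminal methylene end. The oxygen O4 is the outer atom of the peroxide unit and carries H4. C3-O4 forms and C7-O4 forms, which closes the three-membered ring of the product. O4-O8 breaks, O4-H4 breaks, and H4-O9 forms, which leaves acetic acid.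

Now the reasoning toward the guesses. The forecaster reasoned that the nitrogen lone pair pushes electron density toward C3, so that O4 should be attacked mainly through that carbon. It expected the contact between O4 and C7 to stay long, with some cation-like character on C7 that the nitrogen should steady. The forecaster argued that the peroxide bond would have to stretch considerably from its resting length to let the oxygen go. The forecaster judged the alkene to be electron rich and thought that the amide could also bind the peracid in the complex, so the barrier from that complex should be moderate. Long forming bonds to carbon, a largely intact pi system and a partly cleaved peroxide bond should put the saddle point on the early side, the forecaster concluded.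

Turn to the optimised saddle point, and start with the two new bonds to carbon. How do they sit? There, C3-O4 at the transition state, 1.96 Å, is shorter than C7-O4, 2.35 Å. On the contact to the carbon that bears nitrogen, the blind forecast of 2.35 Å for C7-O4 at the transition state was exactly right, which counts as a hit. For scale, the closed ring has C3-O4 at 1.44 Å at the product end of the path and C7-O4 at 1.46 Å.

What about the peroxide bond? The path starts with O4-O8 at 1.43 Å at the reactant end of the path, and the saddle point has O4-O8 at 1.84 Å at the transition state. The forecast of 1.85 Å for O4-O8 was 0.01 Å too long, which counts as a hit.

And the proton? In the computed structure, O4-H4 at the transition state, 1.01 Å, is shorter than H4-O9, 1.65 Å.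

Lengths are one way to ask how far things have come; bond orders are another. A word on terms: by bond order is meant the Wiberg bond order in the IAO basis, by charge the IAO charge, at B3LYP-D3(BJ)/def2-SVP. Take the oxygen transfer: O4-O8 has covered 48% of the way to its product bond order at the transition state, and C3-O4 has covered 42% of the way to its product bond order. On the second ring bond, C7-O4 has covered 18% of the way to its product bond order. The proton shift is next: H4-O9 has covered 9% of the way to its product bond order, and O4-H4 has covered 7% of the way to its product bond order. You can follow the sequence too: along the path C3-O4 changes before C7-O4, and along the path O4-O8 changes before O4-H4. All of this happens in a single sweep, for along the path the bonds change in one stage. Where does electron density go meanwhile? By the same analysis, partner A has given up 0.36 e of charge at the transition state. If you want a single figure for the whole set, on average the several forming and breaking bonds stand at 25% of their change in bond order at the transition state. On the position of the saddle point, then, the blind forecast that the transition state would be early holds: the saddle point is early.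

Only now do we need energies, and you need the convention: energies are given in electronic energy at ωB97M-V/def2-TZVP//B3LYP-D3(BJ)/def2-SVP in the gas phase, unless something else is named, and a barrier is counted from the complex of the two partners. What does the step give back overall? The calculation finds a reaction energy of -55.3 kcal/mol in electronic energy between the minima at the two ends of the path at ωB97M-V/def2-TZVP//B3LYP-D3(BJ)/def2-SVP in the gas phase. Which partner pays for reaching the saddle point? Here the electronic distortion energy of partner B at B3LYP-D3(BJ)/def2-SVP in the gas phase, 26.5 kcal/mol, is larger than that of partner A, 2.3 kcal/mol. Against that cost stands an electronic interaction energy of -17.8 kcal/mol between the two distorted partners at the transition state at B3LYP-D3(BJ)/def2-SVP in the gas phase. How high is the climb from the complex? That depends on the functional you ask. One answer is a barrier in electronic energy above the complex of the two partners at B3LYP-D3(BJ)/def2-TZVP//B3LYP-D3(BJ)/def2-SVP in the gas phase that comes to 18.2 kcal/mol. Another is a barrier in electronic energy above the complex of the two partners at M06-2X/6-311+G(d,p)//B3LYP-D3(BJ)/def2-SVP in the gas phase that comes to 31.1 kcal/mol. The reference method of this lecture yields a barrier in electronic energy above the complex of the two partners at ωB97M-V/def2-TZVP//B3LYP-D3(BJ)/def2-SVP in the gas phase that comes to 29.6 kcal/mol. Set against that number, the blind forecast of 13.0 kcal/mol for the barrier in electronic energy above the complex of the two partners at ωB97M-V/def2-TZVP//B3LYP-D3(BJ)/def2-SVP in the gas phase was 16.6 kcal/mol too low.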